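`N#CC[C:7]1(CC#N)[CH:3]=[CH:2][CH:6]=[CH:10][CH2:1][S:5]1(=O)=O`

C7-S5 and C1-S5: are these the bonds that have to break, and which bond has to be made? Read the reaction as drawn: `N#CC[C:7]1(CC#N)[CH:3]=[CH:2][CH:6]=[CH:10][CH2:1][S:5]1(=O)=O>>N#CC[C:7](CC#N)=[CH:3]/[CH:2]=[CH:6]\[CH:10]=[CH2:1].O=[S:5]=O`. The step drawn here, read from left to right, is a cheletropic loss of sulfur dioxide from a 2,7-dihydrothiepine 1,1-dioxide to a hexa-1,3,5-triene whose middle double bond is cis along the chain.

Start with the reactant. You have a seven-membered ring of six carbons and one sulfur, and you can walk it from S5 through C7, C3, C2, C6, C10 and C1 back to S5. S5 carries two oxygens, each joined to it by a double bond. What sits on the two carbons that hold the sulfur? C7 is a quaternary centre: beside S5 and C3 it bears two cyanomethyl groups. C1 is a methylene carbon, with two hydrogens, joined to S5 and C10. The ring also holds two drawn double bonds, C3-C2 and C6-C10, with the single bond C2-C6 between them.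

Now the changes. Yes, both bonds to sulfur break, C7-S5 and C1-S5, and no connection forms between atoms that were apart. What happens along the carbons? C7-C3 rises to a double bond, C3-C2 drops to a single bond, C2-C6 rises to a double bond, C6-C10 drops to a single bond, and C10-C1 rises to a double bond. The ring is gone: you have an open chain, with C7 bearing its two cyanomethyl groups at one end and C1 a methylene end at the other, and S5 bears its two oxygens alone.

In this class one molecule passes through the saddle point; its barriers here are measured from the reactant at its lowest located minimum, at B3LYP-D3(BJ)/def2-SVP, gas phase, on that level's own geometries and harmonic frequencies. The energy that vibrations keep at absolute zero, the zero-point energy, differs between starting point and saddle point: that difference is added to the electronic barrier. In electronic energy the barrier is 19.4 kcal/mol, with zero-point energy 16.9 kcal/mol: this step's correction comes to -2.5 kcal/mol. -2.7 kcal/mol is the median correction over 109 of the class's steps, and -3.0 kcal/mol to -2.5 kcal/mol holds four in five of them; the step told here lies at the upper end of that range. For a further step of the class: its electronic barrier less 2.7 kcal/mol, margin 0.3 kcal/mol: enough in at least four of five counted steps. For this step the median correction gives 16.7 kcal/mol, the computed barrier 16.9 kcal/mol: a gap of 0.2 kcal/mol, inside the margin. B3LYP-D3(BJ)/def2-SVP puts this step's electronic barrier too low: on the same geometries ωB97M-V/def2-TZVP gives 35.0 kcal/mol.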